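`CC(=O)Oc1cccc(-[c:3]2[n:4][s:1][c:8](=O)[o:6]2)c1`

Which of the bonds C3-O6, S1-C8, C3-N4 and C8-O6 have to be made or broken in `CC(=O)Oc1cccc(-[c:3]2[n:4][s:1][c:8](=O)[o:6]2)c1>>CC(=O)Oc1cccc([C:3]#[N+:4][S-:1])c1.O=[C:8]=[O:6]`? As drawn, from left to right, this step is a loss of carbon dioxide from a 1,3,4-oxathiazol-2-one to a nitrile sulfide.

What is the reactant? `CC(=O)Oc1cccc(-[c:3]2[n:4][s:1][c:8](=O)[o:6]2)c1` holds two rings. One is a benzene ring with two substituents in a meta relation: an acetate ester group, attached through its single-bonded oxygen, and the heterocycle, attached through C3. The heterocycle is five-membered and runs C3, N4, S1, C8, O6 and back to C3. C3 carries the aryl group and is bonded to N4 and O6. N4 links C3 to S1. S1 links N4 to C8. C8 stands between S1 and O6 and bears an exocyclic carbonyl oxygen.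

Which bonds of that ring are lost? C3-O6 breaks and S1-C8 breaks. These two bonds share no atom, so cutting both divides the ring into two pieces: C3, N4 and S1 in one, C8 and O6 in the other. No bond forms between atoms that were apart in the reactant.

What is new in the two products? In `CC(=O)Oc1cccc([C:3]#[N+:4][S-:1])c1`, C3-N4 is drawn as a triple bond, N4 bears a formal positive charge, and S1 is a terminal atom with a formal negative charge. C3 keeps its aryl group, and the acetate ester group is drawn alike on both sides. In `O=[C:8]=[O:6]`, C8-O6 is drawn as a double bond, and C8 keeps its carbonyl oxygen.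

Both barriers are electronic energies in the gas phase, counted from the reactant at its lowest located minimum, on geometries from B3LYP-D3(BJ)/def2-SVP. The barrier of this step: 34.0 kcal/mol at B3LYP-D3(BJ)/def2-SVP; 33.4 kcal/mol at B3LYP-D3(BJ)/def2-TZVP; the move, -0.6 kcal/mol. The class's own record, 97 steps computed alike: a median move of -0.6 kcal/mol, eight of ten from -0.8 kcal/mol to -0.3 kcal/mol: this step lies inside that span. What to allow for on a next step of this class computed alike: 0.3 kcal/mol around the barrier at B3LYP-D3(BJ)/def2-SVP with the class's median added, as in eight of ten or more of these steps. For this step too the sum came within the allowance: 33.4 kcal/mol, 0.0 kcal/mol from its barrier at B3LYP-D3(BJ)/def2-TZVP. With the geometries unchanged, a better level, ωB97M-V/def2-TZVP, gives this step a barrier of 41.6 kcal/mol.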